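The bonds to be made and broken are read from the drawn step, `CO[C:2](=O)[C@@:1]1(C)[CH:3]=[CH:5][C:7](OC(C)=O)=[CH:4]1>>CO[C:2](=O)[C@@H:3]1[C:1](C)=[CH:4][C:7](OC(C)=O)=[CH:5]1`: the new bond C2-C3 forms and C2-C1 breaks. The ester carbon C2 moves from C1, the ring carbon that carries the methyl group, to the neighbouring ring carbon C3, which keeps its hydrogen. In the same step C3-C5 drops to a single bond, C7-C4 drops to a single bond, C1-C4 rises to a double bond and C5-C7 rises to a double bond. The acetoxy group stays on C7 and the methyl group stays on C1. Reactant and product each contain a five-membered carbon ring with two double bonds. The step drawn here, read from left to right, is a [1,5]-sigmatropic shift of an acyl group around a cyclopentadiene ring. Two questions stand open. How high is the barrier of this step? And which number is meant when one saddle point can be quoted in several kinds of energy and counted from more than one starting point?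

Barriers are counted from the reactant at its lowest located minimum; unless something else is named they are given in electronic energy, in the gas phase, at ωB97M-V/def2-TZVP//B3LYP-D3(BJ)/def2-SVP. On that footing the step has a barrier in electronic energy above the reactant at its lowest located minimum at ωB97M-V/def2-TZVP//B3LYP-D3(BJ)/def2-SVP in the gas phase that comes to 30.8 kcal/mol. With zero-point energy in the count, the step shows a barrier in electronic energy with zero-point energy above the reactant at its lowest located minimum at ωB97M-V/def2-TZVP//B3LYP-D3(BJ)/def2-SVP in the gas phase that comes to 29.4 kcal/mol. Passing to enthalpy, the calculation arrives at a barrier in enthalpy above the reactant at its lowest located minimum at ωB97M-V/def2-TZVP//B3LYP-D3(BJ)/def2-SVP in the gas phase that comes to 29.2 kcal/mol. The harmonic free energy comes out as a barrier in free energy (harmonic, 1 atm) above the reactant at its lowest located minimum at ωB97M-V/def2-TZVP//B3LYP-D3(BJ)/def2-SVP in the gas phase that comes to 31.2 kcal/mol. A separate treatment of the low modes gives a barrier in free energy (low modes after Grimme, 1 atm) above the reactant at its lowest located minimum at ωB97M-V/def2-TZVP//B3LYP-D3(BJ)/def2-SVP in the gas phase that comes to 30.1 kcal/mol. The last choice among the kinds of energy is the standard state. A standard state fixes the concentration or pressure to which the free energy of a dissolved species is referred. On the molar scale the harmonic treatment gives a barrier in free energy (harmonic, 1 M) above the reactant at its lowest located minimum at ωB97M-V/def2-TZVP//B3LYP-D3(BJ)/def2-SVP in the gas phase that comes to 31.2 kcal/mol. The separate treatment of the low modes on that scale gives a barrier in free energy (low modes after Grimme, 1 M) above the reactant at its lowest located minimum at ωB97M-V/def2-TZVP//B3LYP-D3(BJ)/def2-SVP in the gas phase that comes to 30.1 kcal/mol.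

From where is the count taken? The drawn step starts from one molecule. The minimum at the reactant end of the path is a starting point of its own, and from it the step has a barrier in electronic energy above the minimum at the reactant end of the path at ωB97M-V/def2-TZVP//B3LYP-D3(BJ)/def2-SVP in the gas phase that comes to 30.8 kcal/mol.

Where does the step lead? The step shows a reaction energy of -2.3 kcal/mol in electronic energy between the minima at the two ends of the path at B3LYP-D3(BJ)/def2-SVP in the gas phase. The step has a reaction energy of -1.7 kcal/mol in electronic energy between the minima at the two ends of the path at ωB97M-V/def2-TZVP//B3LYP-D3(BJ)/def2-SVP in the gas phase.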